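`C[CH:5]=[C:4]=O.FC(F)C[CH:6]=[O:1]>>C[C@@H:5]1[C:4](=O)[O:1][C@H:6]1CC(F)F`

`O=[C:4]=[CH:5]Br.FC(F)C[CH:6]=[O:1]>>O=[C:4]1[C@@H:5](Br)[C@H:6](CC(F)F)[O:1]1`

The pair shown is made of two reactions of a single class: from left to right as drawn, a [2+2] cycloaddition of a ketene with a carbonyl compound to a beta-lactone each time.

The aldehyde is the same on the left-hand side of both reactions: it has the carbonyl group C6-O1, and on C6 a chain of two carbons ending in a carbon that bears two fluorine atoms. Its partner on that side is a ketene, in which C4 carries a doubly bonded oxygen atom and is doubly bonded to C5. On the right-hand side of each reaction stands a single molecule, a beta-lactone with a four-membered ring. That ring consists of C4, C5, C6 and O1. Two bonds are new on the right-hand side of both the methyl member and the bromo member: C5-C6 forms, and C4-O1 forms. Two double bonds are gone: C5-C4 drops to a single bond, and C6-O1 drops to a single bond. The one group that is changed stands on C5: the methyl member has a methyl group there, the bromo member a bromine atom. On the left-hand side this group is attached directly to C5 of the ketene, an atom whose bonds change. On the right-hand side it is attached to that same atom, now a ring carbon bonded to C4 and C6.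

For both members the reaction energy is taken between the separate, relaxed molecules of the two sides, right-hand side less left-hand side; neither the kind of energy nor the medium changes: each number is an electronic reaction energy in the gas phase; at neither level is a structure relaxed again: reactants and products stand as optimised at B3LYP-D3(BJ)/def2-SVP; which member has the lower, that is the more negative, reaction energy is said only for differences above 1.0 kcal/mol. At B3LYP-D3(BJ)/def2-SVP the reaction energy of the methyl member is -35.5 kcal/mol and that of the bromo member -37.0 kcal/mol: the bromo member is lower in reaction energy by 1.5 kcal/mol. At ωB97M-V/def2-TZVP, -36.2 kcal/mol is computed as the reaction energy of the methyl member, -37.1 kcal/mol as that of the bromo member: too close to call, the difference being 0.9 kcal/mol. Subtracting the methyl member's reaction energy from the bromo member's gives the energy of a formal exchange: the bromo member's reaction forwards, the methyl member's backwards. The methyl member's reaction energy shifts by -0.7 kcal/mol between B3LYP-D3(BJ)/def2-SVP and ωB97M-V/def2-TZVP; the bromo member's shifts by -0.1 kcal/mol: the difference goes from -1.5 kcal/mol to -0.9 kcal/mol, a change of 0.6 kcal/mol. Within the class (461 counted pairs from 357 reactions), by size, reaction energies shift by 0.8 kcal/mol in the median and differences change by 0.4 kcal/mol; eight in ten differences change by no more than 0.9 kcal/mol; 393 pairs can be ranked at B3LYP-D3(BJ)/def2-SVP, and at ωB97M-V/def2-TZVP the ranking is unchanged in 382, reversed in none and lost, as too close, in 11; that count includes this pair. For a pair of the class that was not counted, estimate the difference at ωB97M-V/def2-TZVP by the one at B3LYP-D3(BJ)/def2-SVP; eight times out of ten the two lie within 0.9 kcal/mol; of the 393 ranked pairs the ranking survives in 382; one reaction energy alone shifts by 0.8 kcal/mol in the median, at least double the 0.4 kcal/mol of a difference; whether either level is right in itself, these counts do not say. Carried over unchanged, this pair's difference would be off by 0.6 kcal/mol, within the 0.9 kcal/mol allowed; and a ranking is possible at B3LYP-D3(BJ)/def2-SVP (the bromo member lower) but not at ωB97M-V/def2-TZVP.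

How often such an estimate holds was counted on some computed cases of the class; for further cases it may hold less often.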